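A: Bonds to make and break in `C/[N:9]=[C:3](\c1ccc(-c2c(F)c(F)c(F)c(F)c2F)cc1)[N:8]=[N+:7]=[N-:2]>>C[n:9]1[c:3](-c2ccc(-c3c(F)c(F)c(F)c(F)c3F)cc2)[n:8][n:7][n:2]1`: N9-N2 is the one that forms, and none is drawn as breaking. C3-N8 gains double-bond character in the same step, while N9-C3, N8-N7 and N7-N2 go down in bond order.

B: And the product as drawn?

A: A five-membered ring of N9, C3, N8, N7 and N2, with the methyl group on N9 and the aryl group on C3. The pentafluorophenyl ring is attached at the para position of that aryl group, and none of the bonds that change touches it.

B: What do we call the step?

A: The step drawn here, read from left to right, is an azide-tetrazole ring closure.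

B: Where do the geometries come from?

A: The saddle point and the minima on both sides were optimised at B3LYP-D3(BJ)/def2-SVP. Every other level here is a single point on those geometries.

B: Then the questions are open. How high is the barrier at each level, what is the reaction energy at each, and how far do the numbers differ from level to level?

A: For the count, barriers are counted from the reactant at its lowest located minimum; unless something else is named they are given in electronic energy, in the gas phase, at B3LYP-D3(BJ)/def2-SVP. The calculation gives a 13.1 kcal/mol barrier in electronic energy above the reactant at its lowest located minimum at B3LYP-D3(BJ)/def2-SVP in the gas phase. The first single point on those structures comes to a 14.7 kcal/mol barrier in electronic energy above the reactant at its lowest located minimum at M06-2X/6-31G(d)//B3LYP-D3(BJ)/def2-SVP in the gas phase. The second stands at a 13.9 kcal/mol barrier in electronic energy above the reactant at its lowest located minimum at PBE0-D3(BJ)/def2-TZVP//B3LYP-D3(BJ)/def2-SVP in the gas phase.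

B: Now the reaction energies, in the same order.

A: The optimised structures have a reaction energy in electronic energy between the separate, relaxed molecules of the two sides at B3LYP-D3(BJ)/def2-SVP in the gas phase that comes to -18.0 kcal/mol. The first single point brings a reaction energy in electronic energy between the separate, relaxed molecules of the two sides at M06-2X/6-31G(d)//B3LYP-D3(BJ)/def2-SVP in the gas phase that comes to -24.5 kcal/mol. The second brings a reaction energy in electronic energy between the separate, relaxed molecules of the two sides at PBE0-D3(BJ)/def2-TZVP//B3LYP-D3(BJ)/def2-SVP in the gas phase that comes to -22.6 kcal/mol.

B: And the barrier shifts against the geometry's own level?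

A: For the first single point, going from B3LYP-D3(BJ)/def2-SVP to M06-2X/6-31G(d)//B3LYP-D3(BJ)/def2-SVP, in electronic energy in the gas phase, raises the barrier, counted from the reactant at its lowest located minimum, by 1.6 kcal/mol.

B: And the second?

A: There, going from B3LYP-D3(BJ)/def2-SVP to PBE0-D3(BJ)/def2-TZVP//B3LYP-D3(BJ)/def2-SVP, in electronic energy in the gas phase, moves the barrier, counted from the reactant at its lowest located minimum, by 0.8 kcal/mol, which counts as about the same.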